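`c1ccc([N-:2][N+:4]#[CH:6])cc1.C1C[C:9](=[O:5])C1`

The ring in which the bonds change has five atoms, N2, N4, C6, O5 and C9, and they come from two molecules: `c1ccc([N-:2][N+:4]#[CH:6])cc1.C1C[C:9](=[O:5])C1>>c1ccc([N:2]2[N:4]=[CH:6][O:5][C:9]23CCC3)cc1`. As drawn, from left to right, this step is a 1,3-dipolar cycloaddition of a nitrile imine to a carbonyl group. In `[CH:6]#[N+:4][N-:2]c1ccccc1`, N2 carries the phenyl ring and a formal negative charge, N4 carries a formal positive charge, and C6, the terminal carbon, holds one hydrogen and a triple bond to N4. In `[O:5]=[C:9]1CCC1`, C9 is the carbonyl carbon of a four-membered ring, doubly bonded to O5. Two bonds form, C6-O5 and N2-C9. O5-C9 drops to a single bond, and C6-N4, drawn triple on the left, is drawn double on the right. In the product, C9 belongs to two rings, the new five-membered ring and the original four-membered one.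

How high is the saddle point on the way from these two molecules to that product? And how does its height read as the kind of energy changes, with the same structure at the top? What follows is electronic energy at ωB97M-V/def2-TZVP on geometries from B3LYP-D3(BJ)/def2-SVP in the gas phase wherever nothing else is named, with each barrier counted from the separated molecules. Read that way, the step has a barrier of 8.3 kcal/mol in electronic energy above the separated molecules at ωB97M-V/def2-TZVP//B3LYP-D3(BJ)/def2-SVP in the gas phase.

The zero-point term is the first thing to bring in. With it, the step has a barrier of 9.7 kcal/mol in electronic energy with zero-point energy above the separated molecules at ωB97M-V/def2-TZVP//B3LYP-D3(BJ)/def2-SVP in the gas phase. Taken as a shift, going from electronic energy to electronic energy with zero-point energy at B3LYP-D3(BJ)/def2-SVP in the gas phase raises the barrier, counted from the separated molecules, by 1.4 kcal/mol.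

The enthalpy of activation is the heat content of the saddle point minus that of the separated molecules, with zero-point and thermal energy counted on both sides. For this step the calculation arrives at a barrier of 9.2 kcal/mol in enthalpy above the separated molecules at ωB97M-V/def2-TZVP//B3LYP-D3(BJ)/def2-SVP in the gas phase. Seen as a shift, going from electronic energy to enthalpy at B3LYP-D3(BJ)/def2-SVP in the gas phase moves the barrier, counted from the separated molecules, by 0.9 kcal/mol, which counts as about the same.

At the next kind of energy, the step has a barrier of 22.6 kcal/mol in free energy (harmonic, 1 atm) above the separated molecules at ωB97M-V/def2-TZVP//B3LYP-D3(BJ)/def2-SVP in the gas phase. As a shift, going from electronic energy to free energy (harmonic, 1 atm) at B3LYP-D3(BJ)/def2-SVP in the gas phase raises the barrier, counted from the separated molecules, by 14.3 kcal/mol.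

The treatment of the low modes is the next choice. Handled after Grimme, they lead to a barrier of 23.0 kcal/mol in free energy (low modes after Grimme, 1 atm) above the separated molecules at ωB97M-V/def2-TZVP//B3LYP-D3(BJ)/def2-SVP in the gas phase.

The standard state is the last choice considered in this discussion. With harmonic modes, the saddle point now stands at a barrier of 20.7 kcal/mol in free energy (harmonic, 1 M) above the separated molecules at ωB97M-V/def2-TZVP//B3LYP-D3(BJ)/def2-SVP in the gas phase. With the low modes after Grimme, the figure is a barrier of 21.1 kcal/mol in free energy (low modes after Grimme, 1 M) above the separated molecules at ωB97M-V/def2-TZVP//B3LYP-D3(BJ)/def2-SVP in the gas phase.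

The path ends with a -47.5 kcal/mol reaction energy in electronic energy between the minima at the two ends of the path at ωB97M-V/def2-TZVP//B3LYP-D3(BJ)/def2-SVP in the gas phase. The calculation also has a -41.7 kcal/mol reaction energy in electronic energy between the minima at the two ends of the path at B3LYP-D3(BJ)/def2-SVP in the gas phase.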